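Which bonds have to change in `C/[CH:6]=[CH:2]/[N-:8][N+:5]#[C:7]c1cc(F)cc(F)c1>>C[C@@H:6]1[CH:2]=[N:8][N:5]=[C:7]1c1cc(F)cc(F)c1`? One bond is drawn as new, C7-C6, and it closes a ring. The product ring has five members. Its atoms are C6, C2, N8, N5 and C7. C2-C6 drops to a single bond. N8-C2 rises to a double bond. C7-N5 is drawn triple on the left and double on the right. The drawing breaks no bond outright. The negative charge on N8 and the positive charge on N5 are both gone on the right. C6 carries the methyl group and C7 the difluorophenyl ring.

As drawn, from left to right, this step is a 1,5-electrocyclisation of an N-vinyl nitrile imine.

Before any figure for this change means anything, a careful reader has questions to put. How high is the saddle point? Counted from what, and in what kind of energy? Does the figure stay put when the method changes, or when the surroundings do?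

A barrier is a number only once its terms are fixed. Here the level is ωB97M-V/def2-TZVP//B3LYP-D3(BJ)/def2-SVP in the gas phase, energies are told in electronic energy and a barrier is measured from the reactant at its lowest located minimum, save where something else is named. On those terms the step faces a barrier of 12.8 kcal/mol at ωB97M-V/def2-TZVP//B3LYP-D3(BJ)/def2-SVP in the gas phase, in electronic energy, above the reactant at its lowest located minimum.

Is that the barrier, then? It belongs to one functional and one basis set, and the same saddle point can be priced in other ways. Holding the structures fixed and changing the method alone puts that question cleanly. One set of structures, the saddle point and the minima on both sides as optimised at B3LYP-D3(BJ)/def2-SVP, gives a barrier in electronic energy above the reactant at its lowest located minimum in the gas phase of 17.5 kcal/mol at B3LYP-D3(BJ)/def2-SVP, 17.8 kcal/mol at PBE0-D3(BJ)/def2-SVP, 16.0 kcal/mol at PBE0-D3(BJ)/def2-TZVP and 12.8 kcal/mol at ωB97M-V/def2-TZVP. What has to be known next is the size of each change against the level that produced the geometries. Set against B3LYP-D3(BJ)/def2-SVP, PBE0-D3(BJ)/def2-SVP//B3LYP-D3(BJ)/def2-SVP moves the barrier, counted from the reactant at its lowest located minimum, by 0.3 kcal/mol: the two values count as about the same; both barriers are in electronic energy in the gas phase. On the same structures, set against B3LYP-D3(BJ)/def2-SVP, PBE0-D3(BJ)/def2-TZVP//B3LYP-D3(BJ)/def2-SVP lowers the barrier, counted from the reactant at its lowest located minimum, by 1.5 kcal/mol; both barriers are in electronic energy in the gas phase.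

Can the surroundings be left out of the account? Two solvents, each in two continuum models, are the test. For the first solvent, at B3LYP-D3(BJ)/def2-SVP, in electronic energy, a conductor-like polarizable continuum model of acetonitrile in place of the gas phase lowers the barrier, counted from the reactant at its lowest located minimum, by 1.1 kcal/mol. With its second model, at B3LYP-D3(BJ)/def2-SVP, in electronic energy, the SMD (solvation model based on density) continuum model of acetonitrile in place of the gas phase moves the barrier, counted from the reactant at its lowest located minimum, by 0.9 kcal/mol: the two values count as about the same. Turning to the other solvent, at B3LYP-D3(BJ)/def2-SVP, in electronic energy, a conductor-like polarizable continuum model of toluene in place of the gas phase moves the barrier, counted from the reactant at its lowest located minimum, by 0.6 kcal/mol: the two values count as about the same. With its second model, at B3LYP-D3(BJ)/def2-SVP, in electronic energy, the SMD (solvation model based on density) continuum model of toluene in place of the gas phase moves the barrier, counted from the reactant at its lowest located minimum, by 0.1 kcal/mol: the two values count as about the same.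

One question remains: where does the step lead? At the other end of the path stands the ring `C[C@@H]1C=NN=C1c1cc(F)cc(F)c1`. The step ends with a reaction energy of -36.8 kcal/mol at B3LYP-D3(BJ)/def2-SVP in the gas phase, in electronic energy, between the minima at the two ends of the path. The step has a reaction energy of -50.1 kcal/mol at ωB97M-V/def2-TZVP//B3LYP-D3(BJ)/def2-SVP in the gas phase, in electronic energy, between the minima at the two ends of the path.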